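Question: which bonds are new and which are gone, between which named atoms, when this ethyl selenoxide is taken to its two products?

In the reactant `COc1ccc([Se@@:9]([CH2:1][CH3:4])=[O:6])cc1`, selenium Se9 bears oxygen O6, a para-methoxyphenyl ring and an ethyl group, and the products are `[CH2:4]=[CH2:1]` and `COc1ccc([Se:9][OH:6])cc1`. As drawn, from left to right, this step is a selenoxide syn elimination.

The ethyl group is joined to selenium through its methylene carbon C1, and its methyl carbon C4 carries three hydrogens, one of them the named H4. C4 is the neighbour of C1, and O6 is bound to Se9 alone. Se9 is drawn with defined stereochemistry on the left side and with none on the right. One product is ethene, made up of C4, C1 and their hydrogens. The other is a selenenic acid: Se9 is bound to the aryl ring and to O6, and O6 carries the former H4 as a hydroxyl group. H4-O6 is the new bond on the product side. H4 passes from C4 to O6, and H4-C4 is gone. C1-Se9 breaks, and no bond joins selenium to C1 or C4 on the product side. C4-C1 rises to a double bond. The selenium-oxygen bond, drawn double on the left, is drawn single on the right.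

A reaction energy is the difference between the separate, relaxed molecules of the two sides; only the level of the energy changes: the geometries are those of B3LYP-D3(BJ)/def2-SVP; electronic energies in the gas phase are used throughout. The reaction energy of this step is 0.8 kcal/mol at B3LYP/def2-SVP, 7.0 kcal/mol at B3LYP-D3(BJ)/def2-SVP; that is a shift of +6.2 kcal/mol. Within the class, over 99 counted steps, the shift has a median of +8.2 kcal/mol, eight of ten from +6.4 kcal/mol to +11.7 kcal/mol; this step, one of those counted, lies under that span. As to a further step of the class, add 8.2 kcal/mol to the value at B3LYP/def2-SVP, and the result estimates its reaction energy at B3LYP-D3(BJ)/def2-SVP; the margin is 3.5 kcal/mol, as far as that span reaches from the median; the margin tells how well the one level can stand in for the other in this class, not how accurate either is. For this step the rule yields 0.8 kcal/mol plus 8.2 kcal/mol, that is 9.0 kcal/mol, where B3LYP-D3(BJ)/def2-SVP gives 7.0 kcal/mol, a gap of 2.0 kcal/mol, inside the margin; since the margin is the span's longer side, a step beyond the end nearer the median can still lie inside it.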